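`O=[C:9]=[CH:3]Br.O=[N+]([O-])c1cccc([CH:6]=[O:4])c1>>O=[N+]([O-])c1cccc([C@@H:6]2[C@H:3](Br)[C:9](=O)[O:4]2)c1`

`O=[C:9]=[CH:3]Cl.O=[N+]([O-])c1cccc([CH:6]=[O:4])c1>>O=[N+]([O-])c1cccc([C@@H:6]2[C@H:3](Cl)[C:9](=O)[O:4]2)c1`

The pair shown is made of two reactions of a single class: from left to right as drawn, a [2+2] cycloaddition of a ketene with a carbonyl compound to a beta-lactone each time.

Swap one atom and you go from one reaction to the other: the bromo member has bromine on C3, and the chloro member has chlorine on C3. On the left-hand side of each reaction stand two separate molecules. One is the ketene, where C3 carries the halogen and one hydrogen, and a double bond joins C3 to C9, which has a double bond to its own oxygen. The other is the aldehyde, a benzene ring with a nitro group meta to the aldehyde carbon C6, which has a double bond to O4. On the right-hand side of each reaction stands a single molecule, the product, built on a four-membered ring. That ring is made up of C3, C9, O4 and C6. The right-hand side has two bonds that the left-hand side lacks: C3-C6 is a new bond, and C9-O4 is a new bond. C3-C9 drops to a single bond, and C6-O4 drops to a single bond. The halogen is bonded to C3 on both sides, directly on an atom whose bonds change. On the right-hand side that carbon is a ring atom, bonded to both C6 and C9, with the halogen and one hydrogen as its other two partners.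

The same structures, those optimised in the gas phase, are used in both media; the reaction energies compared are electronic ones, from the single level B3LYP-D3(BJ)/def2-SVP; for both members the reaction energy is taken between the separate, relaxed molecules of the two sides, right-hand side less left-hand side; which member has the lower, that is the more negative, reaction energy is said only for differences above 1.0 kcal/mol.

For the reaction energy in the gas phase the calculation returns -31.7 kcal/mol for the bromo member and -33.4 kcal/mol for the chloro member: the chloro member is lower in reaction energy by 1.7 kcal/mol.

Taken in a conductor-like polarizable continuum model of toluene, the reaction energy is -32.2 kcal/mol in the bromo member's case and -33.9 kcal/mol in the chloro member's; the chloro member's reaction energy is the lower of the two, by 1.7 kcal/mol.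

Subtracting the bromo member's reaction energy from the chloro member's gives the energy of a formal exchange: the chloro member's reaction forwards, the bromo member's backwards.

Putting the conductor-like model of toluene in place of the gas phase shifts the bromo member's reaction energy by -0.5 kcal/mol and the chloro member's by -0.5 kcal/mol; the difference is -1.7 kcal/mol both times: unchanged to the tenth.

Within the class (461 counted pairs from 357 reactions), signs aside, the median is 0.2 kcal/mol for a reaction energy's shift and 0.2 kcal/mol for a difference's change, and 0.4 kcal/mol bounds the change in eight pairs out of ten; ranking is possible in the gas phase for 393 pairs: in the conductor-like model of toluene the ranking comes out the same in 387, opposite in none, too close to call in 6; that count includes this pair.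

On a further pair from this class, estimate the difference in the conductor-like model of toluene by the one in the gas phase; eight times out of ten the two lie within 0.4 kcal/mol; of the 393 ranked pairs the ranking survives in 387; for a single reaction energy the median shift, 0.2 kcal/mol, is not above the 0.2 kcal/mol by which a difference changes; the accuracy of the continuum model is not what these counts test.

In this pair the difference is the same to the tenth at both settings, within the rule's 0.4 kcal/mol; the ranking is the same both times: the chloro member lies lower in the gas phase and in the conductor-like model of toluene.

How often such an estimate holds was counted on some computed cases of the class; for further cases it may hold less often.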